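A furan ring sits on one alkene carbon of the cyclopentene, and a single hydrogen sits on the carbon of the nitrile sulfide: `[CH:3]#[N+:7][S-:6].c1cc([C:1]2=[CH:5]CCC2)co1>>c1cc([C@:1]23CCC[C@H:5]2[CH:3]=[N:7][S:6]3)co1`.

The step drawn here, read from left to right, is a 1,3-dipolar cycloaddition of a nitrile sulfide to an alkene.

What is the first molecule? The nitrile sulfide `[CH:3]#[N+:7][S-:6]` is an open chain of three heavy atoms, with N7 in the middle. C3 carries one hydrogen and is joined to N7 by a triple bond. N7 bears a positive formal charge, and S6, at the other end of the chain, bears a negative one.

What is the second? The alkene `[CH:5]1=[C:1](c2ccoc2)CCC1` is a five-membered carbon ring with one double bond, C5-C1, and three methylene groups. C1 carries the furan ring, attached through a ring carbon that has no bond to the oxygen, and has no hydrogen of its own. C5 carries one hydrogen. Each alkene carbon also has a methylene neighbour in the ring.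

Which bonds change? Two bonds form, and both join one end of the chain to one alkene carbon. C3-C5 forms between the two carbons that carry a hydrogen. S6-C1 forms between the sulfur and the carbon that carries the furan ring. C3-N7 drops to a double bond, and C5-C1 drops to a single bond. No bond breaks as drawn.

What is new in the product? In `[CH:3]1=[N:7][S:6][C@@:1]2(c3ccoc3)CCC[C@@H:5]12`, a second five-membered ring of C3, N7, S6, C1 and C5 shares C5-C1 with the carbon ring. C1 now bears sulfur and the furan ring, C5 bears C3 and its hydrogen, and C3 keeps its hydrogen. The formal charges are gone.

In this class two molecules meet at the saddle point; level, geometries and harmonic frequencies: B3LYP-D3(BJ)/def2-SVP, gas phase; both barriers count from the separated molecules.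

The energy that vibrations keep at absolute zero, the zero-point energy, differs between starting point and saddle point: that difference is added.

This reaction's barrier: 3.3 kcal/mol in electronic energy, 4.4 kcal/mol with zero-point energy; the correction is +1.1 kcal/mol.

Over 491 counted reactions of the class: a median of +1.0 kcal/mol, +0.7 kcal/mol to +1.3 kcal/mol for four in five.

Adding 1.0 kcal/mol to the electronic barrier of each of these reactions gave the one with zero-point energy to within 0.3 kcal/mol in at least four cases in five: the margin to keep.

3.3 kcal/mol plus 1.0 kcal/mol makes 4.3 kcal/mol; computed: 4.4 kcal/mol; the gap, 0.1 kcal/mol, lies inside the margin.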